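`CC(=O)O/[CH:2]=[CH:7]/[CH:5]=[CH2:3].CN1C(=O)[CH:9]=[CH:8]C1=O`

Notes to self on what "the barrier" of this cycloaddition means. Bonds to begin with: C3-C9 forms and C2-C8 forms, joining the two ends of `CC(=O)O/[CH:2]=[CH:7]/[CH:5]=[CH2:3]` to the ring alkene carbons of `CN1C(=O)[CH:9]=[CH:8]C1=O`. In the drawn structures C3-C5 drops to a single bond, C7-C2 drops to a single bond, C9-C8 drops to a single bond, and C5-C7 rises to a double bond. The reacting atoms form a ring of six atoms at the transition state, which is endo, and the product is `CC(=O)O[C@@H]1C=CC[C@@H]2C(=O)N(C)C(=O)[C@@H]21`.

Questions before any number. How high is the saddle point above the two separate molecules? How does that height change with the kind of energy quoted? What do other levels give on the same geometries? What does a continuum solvent do?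

Convention for these notes: unless something else is named, an energy here is an electronic energy at ωB97M-V/def2-TZVP on geometries from B3LYP-D3(BJ)/def2-SVP in the gas phase, and a barrier is counted from the separated molecules. For the bare starting value the calculation finds an 8.4 kcal/mol barrier in electronic energy above the separated molecules at ωB97M-V/def2-TZVP//B3LYP-D3(BJ)/def2-SVP in the gas phase.

Now the kinds of energy. With zero-point energy included there is a 10.3 kcal/mol barrier in electronic energy with zero-point energy above the separated molecules at ωB97M-V/def2-TZVP//B3LYP-D3(BJ)/def2-SVP in the gas phase. The enthalpy of activation is the enthalpy of the transition state minus that of the starting molecules, meaning the electronic energy difference plus zero-point and thermal corrections. Here it comes out as a 9.4 kcal/mol barrier in enthalpy above the separated molecules at ωB97M-V/def2-TZVP//B3LYP-D3(BJ)/def2-SVP in the gas phase. The free energy is next, and going from electronic energy to free energy (harmonic, 1 atm) at B3LYP-D3(BJ)/def2-SVP in the gas phase raises the barrier, counted from the separated molecules, by 16.5 kcal/mol. That leaves a 24.9 kcal/mol barrier in free energy (harmonic, 1 atm) above the separated molecules at ωB97M-V/def2-TZVP//B3LYP-D3(BJ)/def2-SVP in the gas phase. Changing the standard state, I get a 23.0 kcal/mol barrier in free energy (harmonic, 1 M) above the separated molecules at ωB97M-V/def2-TZVP//B3LYP-D3(BJ)/def2-SVP in the gas phase. The other treatment of the low modes yields a 25.3 kcal/mol barrier in free energy (low modes after Grimme, 1 atm) above the separated molecules at ωB97M-V/def2-TZVP//B3LYP-D3(BJ)/def2-SVP in the gas phase, and with the other standard state it is a 23.4 kcal/mol barrier in free energy (low modes after Grimme, 1 M) above the separated molecules at ωB97M-V/def2-TZVP//B3LYP-D3(BJ)/def2-SVP in the gas phase.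

Now the levels, geometries untouched: the barrier in electronic energy above the separated molecules in the gas phase, always with the saddle point and the minima on both sides as optimised at B3LYP-D3(BJ)/def2-SVP, comes to 0.8 kcal/mol at B3LYP-D3(BJ)/def2-SVP, 6.2 kcal/mol at B3LYP-D3(BJ)/def2-TZVP, 3.7 kcal/mol at PBE0-D3(BJ)/def2-TZVP, 5.1 kcal/mol at ωB97X-D/def2-SVP and 8.4 kcal/mol at ωB97M-V/def2-TZVP. Against the geometry's own level, going from B3LYP-D3(BJ)/def2-SVP to B3LYP-D3(BJ)/def2-TZVP//B3LYP-D3(BJ)/def2-SVP, in electronic energy in the gas phase, raises the barrier, counted from the separated molecules, by 5.5 kcal/mol. Swapping the functional, going from B3LYP-D3(BJ)/def2-SVP to PBE0-D3(BJ)/def2-TZVP//B3LYP-D3(BJ)/def2-SVP, in electronic energy in the gas phase, raises the barrier, counted from the separated molecules, by 3.0 kcal/mol. Keeping the basis, going from B3LYP-D3(BJ)/def2-SVP to ωB97X-D/def2-SVP//B3LYP-D3(BJ)/def2-SVP, in electronic energy in the gas phase, raises the barrier, counted from the separated molecules, by 4.4 kcal/mol.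

Solvent to finish. For the first medium, going from the gas phase to a conductor-like polarizable continuum model of toluene at B3LYP-D3(BJ)/def2-SVP, in electronic energy, moves the barrier, counted from the separated molecules, by 0.8 kcal/mol, which counts as about the same. For the second, going from the gas phase to a conductor-like polarizable continuum model of acetonitrile at B3LYP-D3(BJ)/def2-SVP, in electronic energy, raises the barrier, counted from the separated molecules, by 1.4 kcal/mol.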